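`C[C:8]([CH3:9])=[CH:6][C-:10](C)[N+:7]#[C:1]C(F)F`

Let us begin with what the drawing puts on the board. C8 carries two methyl groups, and one of them is C9, with H9 among its three hydrogens. C8 is double-bonded to C6, a carbon with one hydrogen of its own. C6 is joined to C10, which holds a methyl group and the formal negative charge. Next to C10 stands N7 with the formal positive charge, and N7 is triple-bonded to C1. At C1 we find the difluoromethyl group and no hydrogen at all.

Here is the whole change as we draw it: `C[C:8]([CH3:9])=[CH:6][C-:10](C)[N+:7]#[C:1]C(F)F>>C[C:8](=[CH2:9])/[CH:6]=[C:10](C)\[N:7]=[CH:1]\C(F)F`.

As drawn, from left to right, this step is a [1,6] shift of hydrogen from a methyl group, cis to the dipole on the far carbon of the vinyl group, to the nitrile carbon of a C-vinyl nitrile ylide, giving a 2-azatriene.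

Let us read the two sides against each other. H9-C1 forms and H9-C9 breaks, so H9 leaves the methyl carbon C9 and is bonded to C1 on the right-hand side. C9-C8 rises to a double bond, which leaves C9 as a methylene end. C6-C10 rises to a double bond as well, C8-C6 drops to a single bond, and N7-C1 drops from a triple to a double bond. The chain C9, C8, C6, C10, N7, C1 has six atoms, and H9 goes from one end of it to the other. The right-hand structure carries no formal charges.

For the numbers, we fix our terms. What follows is electronic energy at B3LYP-D3(BJ)/def2-SVP in the gas phase, with each barrier counted from the minimum at the reactant end of the path, wherever nothing else is named. The charges are IAO charges and the bond orders are of Wiberg's kind, in the IAO basis.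

Now we turn to the path itself and keep our eyes on H9 between C9 and C1. 50% of the way along the stretch of the path in which the bonds change, the electronic energy at B3LYP-D3(BJ)/def2-SVP in the gas phase lies 11.2 kcal/mol above the minimum at the reactant end of the path; H9-C1 measures 1.59 Å (bond order 0.23), H9-C9 measures 1.18 Å (0.71).

Where does the transition state lie? The transition state comes at 59% of the stretch of the path in which the bonds change.

How high is that saddle point? The calculation gives a barrier that comes to 12.3 kcal/mol above the minimum at the reactant end of the path, in electronic energy at B3LYP-D3(BJ)/def2-SVP in the gas phase. Beside it we place a barrier that comes to 15.9 kcal/mol above the minimum at the reactant end of the path, in electronic energy at ωB97M-V/def2-TZVP//B3LYP-D3(BJ)/def2-SVP in the gas phase.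

Where in their change in bond order does the transition state stand? At the transition state the two forming and breaking bonds stand, on average, at 43% of their change in bond order; under 40% counts as early and over 60% as late, so it is central; the per cent of the stretch measures something else, the place on the way.

Next we look at H9-C1 and H9-C9 once more. 76% of the way along the stretch of the path in which the bonds change, the electronic energy at B3LYP-D3(BJ)/def2-SVP in the gas phase lies 5.4 kcal/mol above the minimum at the reactant end of the path; H9-C1 measures 1.15 Å (bond order 0.75), H9-C9 measures 1.64 Å (0.17). At 76% of that stretch the path is not yet at its end: the energy there lies 22.0 kcal/mol above the minimum at the product end of the path. The whole step comes out with a -16.6 kcal/mol reaction energy between the minima at the two ends of the path, in electronic energy at B3LYP-D3(BJ)/def2-SVP in the gas phase.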